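I start with what the forecaster could see. It had no number from the calculation. It did have the drawn structures, the list of bonds that change, the level and the medium. Here is the reaction as drawn: `C/[C:2](O)=[CH:7]\C[CH:1](N)[NH:6]C>>C[C:2](O)([CH:7]1C[CH:1]1N)[NH:6]C`.

I read the left side. C2 carries a methyl group and a hydroxyl group, and it is double-bonded to C7. C7 reaches C1 through one methylene carbon. C1 carries an amino group and N6, and N6 carries a methyl group. Now the right side. C1, C7 and that methylene carbon form a three-membered ring. C2 carries N6, and its methyl and hydroxyl groups stay in place. Two bonds form: C1-C7 and N6-C2. One bond breaks: C1-N6. C2-C7 drops to a single bond. At the transition state the reacting atoms form a ring of four atoms: C1, N6, C2 and C7.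

The forecaster pictured C7 displacing nitrogen from C1 in a substitution-like way. It reasoned that C2 would capture the departing N6. It judged a neutral amine to be a poor leaving group. It argued that the conjugation of the enol would be lost and that a three-membered ring would be built. It concluded that the gas-phase barrier should carry all of these costs. The forecaster expected a late transition state, closer to the product than to the reactant. It expected C1-N6 to be stretched a good deal at that point. It expected N6-C2 to be only partly made and yet shorter than C1-N6, given that late character.

Now I ask how high the step goes. Barriers are counted from the minimum at the reactant end of the path; unless something else is named they are given in electronic energy, in the gas phase, at ωB97M-V/def2-TZVP//B3LYP-D3(BJ)/def2-SVP. In the calculation, keeping the structures of the saddle point and of the minima on both sides as B3LYP-D3(BJ)/def2-SVP gave them, the barrier in electronic energy above the minimum at the reactant end of the path in the gas phase is 69.3 kcal/mol at B3LYP-D3(BJ)/def2-SVP, 72.1 kcal/mol at M06-2X/def2-TZVP and 70.1 kcal/mol at ωB97M-V/def2-TZVP. The blind forecast of 58.0 kcal/mol for the barrier in electronic energy above the minimum at the reactant end of the path at ωB97M-V/def2-TZVP//B3LYP-D3(BJ)/def2-SVP in the gas phase lies 12.1 kcal/mol under the calculated value.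

And the far end of the step? The computed path ends with a reaction energy in electronic energy between the minima at the two ends of the path at ωB97M-V/def2-TZVP//B3LYP-D3(BJ)/def2-SVP in the gas phase that comes to 10.1 kcal/mol.

Next come the distances. I take the bond that breaks. The reactant end has a C1-N6 distance of 1.46 Å at the reactant end of the path. The optimised saddle point has a C1-N6 distance of 2.22 Å at the transition state. The forecast of 2.10 Å for C1-N6 is 0.12 Å shorter than the calculated value and counts as a hit.

Now the bond that forms to nitrogen. The product end has an N6-C2 distance of 1.44 Å at the product end of the path. The saddle point carries an N6-C2 distance of 1.51 Å at the transition state. The forecast of 2.00 Å for N6-C2 is 0.49 Å longer than the calculated value.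

One distance remains. The ring closure stands at a C1-C7 distance of 2.48 Å, and the product end has a C1-C7 distance of 1.51 Å at the product end of the path.

I turn to bond orders and charges. By bond order is meant the Wiberg bond order in the IAO basis, by charge the IAO charge, at B3LYP-D3(BJ)/def2-SVP. The saddle point has an N6-C2 bond order of 0.89 at the transition state, a C1-N6 bond order of 0.31 and a C1-C7 bond order of 0.16. The old double bond shows a C2-C7 bond order of 1.05.

Two atoms get a look. I set down C7 with a charge of -0.26 e at the reactant end of the path and C7 with a charge of -0.55 e at the transition state. For the migrating nitrogen I set down N6 with a charge of -0.41 e at the reactant end of the path and N6 with a charge of -0.33 e at the transition state.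

How far has each bond come? N6-C2 stands at 87% of its change in bond order. C1-N6 stands at 69% of its change in bond order. C1-C7 stands at 17% of its change in bond order. On average the three forming and breaking bonds stand at 57% of their change in bond order.

I commit to the sequence next. Along the path N6-C2 changes before C1-N6, and along the path C1-N6 changes before C1-C7. Along the path the bonds change in one stage, with a synchronicity of 0.64 at the transition state.

On the look of the transition state, the blind forecast that the transition state would be late does not hold: this is a central transition state.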